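Student: How much does the barrier of this fragmentation depend on the level at which it is evaluated?

Tutor: Start with the structures. The reactant is `CC(C)([CH:2]=[O:5])[NH:6][CH2:3][CH3:1]`. The aldehyde carbon C2 carries O5 and is joined to a quaternary carbon with two methyl groups. That same carbon holds the amine nitrogen N6, and N6 bears an ethyl group made of C3 and C1, with H1 on the terminal C1.

The products are `CC1(C)[CH:2]([OH:5])[NH:6]1` and `[CH2:1]=[CH2:3]`. Reading from one side to the other gives the bonds that change. N6-C2 forms, which closes a three-membered ring in the product. O5-H1 forms and C1-H1 breaks, so the hydrogen moves from the ethyl end to the oxygen. C3-N6 breaks and the two ethyl carbons leave as ethene. C2-O5 drops to a single bond, and C3-C1 rises to a double bond. At the saddle point the reacting atoms form a ring of six atoms.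

The saddle point and the minima on both sides were optimised at B3LYP-D3(BJ)/def2-SVP; the other levels are single points on those geometries. What does the dispersion term do to the barrier? What does going to the other level do? How high is the barrier in each case?

A convention comes before any energy: barriers are counted from the minimum at the reactant end of the path; unless something else is named they are given in electronic energy, in the gas phase, at B3LYP-D3(BJ)/def2-SVP.

Take the dispersion term to begin with: at B3LYP-D3(BJ)/def2-SVP, in electronic energy, the D3(BJ) dispersion term moves the barrier, counted from the minimum at the reactant end of the path, by 0.7 kcal/mol, which counts as about the same.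

Next the change of level: in electronic energy in the gas phase, the change from B3LYP-D3(BJ)/def2-SVP to M06-2X/def2-TZVP//B3LYP-D3(BJ)/def2-SVP raises the barrier, counted from the minimum at the reactant end of the path, by 4.0 kcal/mol.

Now the barriers themselves: the barrier in electronic energy above the minimum at the reactant end of the path in the gas phase, always with the saddle point and the minima on both sides as optimised at B3LYP-D3(BJ)/def2-SVP, comes to 78.4 kcal/mol at B3LYP-D3(BJ)/def2-SVP, 77.7 kcal/mol at B3LYP/def2-SVP and 82.3 kcal/mol at M06-2X/def2-TZVP.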